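Which bonds between the named atoms are made and broken in `C[O:5][C:6][CH2:8]C1CCC1>>C[O:5]/[CH:6]=[CH:8]/C1CCC1`, and what does each reacting atom bear?

H8-C6 has to be made and H8-C8 has to be broken. The step drawn here, read from left to right, is a 1,2-shift of hydrogen in a singlet carbene.

The reactant `C[O:5][C:6][CH2:8]C1CCC1` is a neutral molecule with no formal charge on any atom. C6 is the carbene carbon: as drawn it has two bonds, one to O5 and one to C8, and it bears no hydrogen. O5 stands between C6 and a methyl group, so C6 carries a methoxy group. C8 is a methylene carbon with four bonds: to C6, to H8, to a second hydrogen that has no label, and to a carbon of a cyclobutyl group. That group is a saturated ring of four carbon atoms. Neither the ring nor the methyl group has a labelled atom, and no bond of either stands among the bonds that change. H8 is the one hydrogen of C8 that takes part; the second hydrogen stays on C8 in the drawn product. C8-C6, a single bond in the reactant, rises to a double bond. O5-C6 is drawn as a single bond on both sides of the arrow. The product `C[O:5]/[CH:6]=[CH:8]/C1CCC1` is an isomer of the reactant, an enol ether: C6 now bears the former H8 and the methoxy group, C8 bears the cyclobutyl group and one hydrogen, and the methoxy and cyclobutyl groups are drawn trans across the new double bond.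

In this class one molecule passes through the saddle point; level, geometries and harmonic frequencies: B3LYP-D3(BJ)/def2-SVP, gas phase; both barriers count from the reactant at its lowest located minimum. Vibrations keep half a quantum each even at absolute zero: the zero-point energy; its change on the way to the saddle point goes into the barrier. The barrier goes from 20.7 kcal/mol in electronic energy to 18.7 kcal/mol with zero-point energy: by -2.0 kcal/mol. Four in five of 117 counted reactions of the class show a correction from -2.6 kcal/mol to -1.6 kcal/mol, median -2.0 kcal/mol. A margin of 0.6 kcal/mol around the electronic barrier less 2.0 kcal/mol took in at least four in five of these reactions: keep it for a further reaction. 20.7 kcal/mol less 2.0 kcal/mol leaves 18.7 kcal/mol; computed: 18.7 kcal/mol; the gap, 0.0 kcal/mol, lies inside the margin.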